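Question: how does the bicyclic compound `CN1CC2C(O)=NC21C` open to `CC1=NC(O)=CCN1C`, where along the path does the transition state lie, and how high is the barrier?

Start with the groups on the reacting atoms, using the labels of `CN1C[CH:2]2[C:5](O)=[N:8][C:7]12C>>CN1C[CH:2]=[C:5](O)[N:8]=[C:7]1C`. C7 carries a methyl group and is bonded to two nitrogens, N8 and the methylated ring nitrogen. C2 bears one hydrogen and sits next to a methylene group. C5 carries the hydroxyl group and is drawn with a double bond to N8. The atoms C2, C5, N8 and C7 make up a ring of four, and C7-C2 is shared with a second ring of four that holds the methylated nitrogen.

The drawn structures fix the changes. C7-C2 breaks, and the two small rings merge into one ring of six atoms. C5-C2 rises to a double bond. C5-N8 drops to a single bond. C7-N8 rises to a double bond.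

What would one expect from the structures alone? The forecaster reasoned that the second ring resists the twisting that such an opening wants, which should push the barrier up. It reasoned that the lone pair of the methylated nitrogen and the methyl group would support C7 in the stretched state. It thought that the hydroxyl group on C5 would do the same for C2, which is probably mistaken, as that group sits on the middle atom of the allyl-like unit of C2, C5 and N8, where its lone pair can do little to support C2. The forecaster argued that merging two small rings into one conjugated ring should release much energy, so that the transition state would be reached early. It expected bond breaking and the shifting of the double bonds to happen in a single crossing, with no intermediate.

Now the path itself, with two conventions stated beforehand. For what follows, energies are given in electronic energy at B3LYP-D3(BJ)/def2-SVP in the gas phase, unless something else is named, and a barrier is counted from the minimum at the reactant end of the path. Also, bond orders are Wiberg bond orders in the IAO basis and charges are IAO charges.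

The bond to watch is the shared one, and the place to look is the gap between C7 and C2. On the way up, 26% into the stretch of the path in which the bonds change, the electronic energy at B3LYP-D3(BJ)/def2-SVP in the gas phase stands at 12.9 kcal/mol above the minimum at the reactant end of the path; C7-C2 is 1.83 Å long (bond order 0.78). The next thing to look at is the same gap beyond the top of the profile. There, 73% into that stretch the energy stands at 18.0 kcal/mol; C7-C2 is 2.14 Å long (bond order 0.37).

Where does the top lie between these two points? According to the calculation, the transition state lies at 62% of the stretch of the path in which the bonds change. On the position: the blind forecast that the transition state would be early does not hold: judged by how far the bond changes have come, the transition state is central.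

How high is the top? The calculation gives an 18.6 kcal/mol barrier in electronic energy above the minimum at the reactant end of the path at B3LYP-D3(BJ)/def2-SVP in the gas phase. On the same geometries the calculation gives a 21.6 kcal/mol barrier in electronic energy above the minimum at the reactant end of the path at ωB97M-V/def2-TZVP//B3LYP-D3(BJ)/def2-SVP in the gas phase. On the height: the blind forecast of 24.0 kcal/mol for the barrier in electronic energy above the minimum at the reactant end of the path at B3LYP-D3(BJ)/def2-SVP in the gas phase came out 5.4 kcal/mol too high.

On the shape of the path: the blind forecast that the path would run in one stage holds: the path runs in one stage.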